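On seeing the two structures the forecaster thought that neither molecule was set up to help. What, then, is actually on the table? Partner A is `C[CH3:2]`, which bears C2 and H2, and partner B is `[H]/N=[C:9](/C)[O:7]C`, which bears O7 and C9. C2 is a methyl carbon, joined to one other carbon and bearing H2. C9 carries a methyl group, a double bond to nitrogen and O7, and O7 carries a methyl group of its own. Two bonds break, C2-H2 and C9-O7, and two form, C9-C2 and O7-H2. At the transition state the reacting atoms form a ring of four atoms.

What can be argued from the drawings alone? The forecaster judged the C2-H2 bond to be strong and unpolarized. It reasoned that O7 would be a poor leaving group when it had to accept a hydrogen at the same moment. The forecaster expected all four reacting atoms to reorganize their bonding in a tight ring with poor orbital overlap. It concluded that the barrier should lie in the range of thermally forbidden four-center exchanges. The forecaster judged the step to be roughly balanced in energy, since a strong carbon-hydrogen bond and a moderate carbon-oxygen bond would be traded for a strong oxygen-hydrogen bond and a carbon-carbon bond. It concluded that the transition state should sit near the middle of the path. The forecaster expected C9-O7 to be stretched past a single bond and short of severed. It also expected O7-H2 to be caught in mid-formation.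

Each of these claims needs a number, and a number needs its terms: the level is ωB97M-V/def2-TZVP//B3LYP-D3(BJ)/def2-SVP in the gas phase and the energies are given in electronic energy, unless something else is named; a barrier is counted from the separated molecules. How high is the climb, then? One estimate comes to an 81.6 kcal/mol barrier in electronic energy above the separated molecules at B3LYP-D3(BJ)/def2-SVP in the gas phase. The other stands at an 88.0 kcal/mol barrier in electronic energy above the separated molecules at ωB97M-V/def2-TZVP//B3LYP-D3(BJ)/def2-SVP in the gas phase. The blind forecast of 72.0 kcal/mol for the barrier in electronic energy above the separated molecules at ωB97M-V/def2-TZVP//B3LYP-D3(BJ)/def2-SVP in the gas phase was 16.0 kcal/mol too low.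

Where does that energy go? Each molecule must first be bent into the shape it has at the saddle point. The electronic distortion energy of partner B at B3LYP-D3(BJ)/def2-SVP in the gas phase, 55.7 kcal/mol, is larger than that of partner A, 24.6 kcal/mol. Between the two, the calculation has an electronic interaction energy of 1.4 kcal/mol between the two distorted partners at the transition state at B3LYP-D3(BJ)/def2-SVP in the gas phase. And how close do the occupied and empty orbitals of the two molecules come? The gap from the HOMO of partner A to the LUMO of partner B at B3LYP-D3(BJ)/def2-SVP, 10.1 eV, is larger than the gap from the HOMO of partner B to the LUMO of partner A at B3LYP-D3(BJ)/def2-SVP, 9.0 eV.

Next comes the geometry, beginning with the bond that O7 has to give up. The optimised structures have a C9-O7 distance of 1.36 Å at the reactant end of the path and a C9-O7 distance of 1.95 Å at the transition state. The forecast of 1.95 Å for C9-O7 was exactly right, which counts as a hit. What about the bond that H2 has to find? The path holds an O7-H2 distance of 0.98 Å at the product end of the path and an O7-H2 distance of 1.28 Å at the transition state. The forecast of 1.30 Å for O7-H2 was 0.02 Å too long, which counts as a hit. The two bonds at C2 remain to be read, with a C2-H2 distance of 1.35 Å and a C9-C2 distance of 2.14 Å.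

Distances alone cannot be compared across such different bonds, so how far has each one changed? For that question, the charges are IAO charges and the bond orders are of Wiberg's kind, in the IAO basis, at B3LYP-D3(BJ)/def2-SVP. Along the path the bonds change in one stage. On the breaking side, C2-H2 has made 58% of its change in bond order at the transition state, and C9-O7 has made 66% of its change in bond order. On the forming side, C9-C2 has made 32% of its change in bond order, and O7-H2 has made 45% of its change in bond order. The saddle point carries a synchronicity of 0.85 at the transition state. The four forming and breaking bonds have made 51% of their change in bond order on average at the transition state. The blind forecast that the transition state would be central holds: the saddle point is central.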